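In `CO[C@:10]12[CH:4]=[CH:9][C@H:5]([C:11](=O)[O:7]1)[C:6](C)=[C:1]2OC>>CO[c:10]1[cH:4][cH:9][cH:5][c:6](C)[c:1]1OC.O=[C:11]=[O:7]` the bonds that have to be broken are C5-C11 and C10-O7, and no new bond has to be made between atoms that start apart. The reactant, `CO[C:1]1=[C:6](C)[C@@H:5]2[CH:9]=[CH:4][C@@:10]1(OC)[O:7][C:11]2=O`, is a bicycle with the bridgeheads C10 and C5, joined by three bridges of two atoms each: C4 and C9, C1 and C6, and O7 and C11. The products are `COc1cccc(C)c1OC`, a benzene ring that carries two methoxy groups and a methyl group on three neighbouring carbons, and carbon dioxide, `O=C=O`. The step drawn here, read from left to right, is a retro-Diels-Alder loss of carbon dioxide from the bicyclic adduct of a 2-pyrone and an alkyne.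

Any two of the three bridges, with the bridgeheads, make up a ring of six atoms as drawn. The bridge through O7 and C11 is a lactone: C11 bears a carbonyl oxygen and is bonded to O7, and O7 is bonded to C10. The bridgehead C5 carries one hydrogen. The bridgehead C10 carries a methoxy group and no hydrogen. Next to C10 stands C1, which carries the second methoxy group, and next to C5 stands C6, which carries the methyl group. C4 and C9 carry one hydrogen each. The reactant has two carbon-carbon double bonds as drawn, C9-C4 and C6-C1, both in the all-carbon ring.

Breaking C5-C11 and C10-O7 takes the whole lactone bridge out of the bicycle as one molecule: O7 and C11, with the carbonyl oxygen, leave as carbon dioxide. In the same step O7-C11 rises to a double bond. What remains is the all-carbon ring, with C10, C4, C9, C5, C6 and C1 as the six atoms of the benzene ring. C5-C9, C5-C6, C4-C10 and C10-C1, drawn single in the reactant, gain double-bond character, and C9-C4 and C6-C1 end up as bonds of the benzene ring. Every substituent stays on its carbon: in the product C1 and its methoxy group stand between C10, with the other methoxy group, and C6, with the methyl group. C5 keeps its hydrogen and now stands next to C6 and C9 alone. The two breaking bonds are of two kinds: C5-C11 joins two carbons, and C10-O7 joins a carbon to an oxygen. They sit on bridgeheads with different substituents, the hydrogen on C5 and the methoxy group on C10.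

Counted from the minimum at the reactant end of the path, the energies are electronic, at B3LYP-D3(BJ)/def2-SVP in the gas phase; how far a bond has come is measured by the share made of its change in Wiberg bond order from end to end of the path. This step's barrier is 7.4 kcal/mol and its reaction energy -50.9 kcal/mol. At the saddle point C5-C11 measures 1.65 Å (bond order 0.76) and C10-O7 measures 1.92 Å (bond order 0.42). On the mean the two breaking bonds have come 33% of their way at the saddle point; the 372 steps of its class computed alike show a median of 39%, eight of ten between 36% and 41%: this step lies under the lower end of that span. Up to a reaction energy of -53.4 kcal/mol, their median, these steps make up the more downhill half, with saddle points at a median of 39%; the other half at 39%: within a point of each other: in this class the two halves do not part; this step is of the less downhill half. Three classes computed alike, in the order of their median reaction energies, each with that median and with the median of how far the bonds have come at its saddle points: this step's own class, 372 steps: -53.4 kcal/mol, 39%; 144 steps of the kind a Chapman rearrangement: -18.8 kcal/mol, 46%; 98 steps of the kind a loss of carbon dioxide from a 1,3,4-oxadiazol-2(3H)-one to a nitrile imine: +38.4 kcal/mol, 69%. Of every 100 steps of this step's class 0 have the bond in C5-C11's place further along at the saddle point, 83 the one in C10-O7's place, and in 17 the two are level or no call can be made; in this step C10-O7 is the further along. Eight of ten or more of the steps of this step's class keep within 3 points of its median; allow for as much on a next step of the class.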